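Start with what the forecaster could see, and what it could not. It had the two drawn structures, the list of bonds that change, the boat shape that was asked for, and the level and the medium. It had no energy, no length and no bond order from any calculation. You are in the same position for a moment, so look at the reactant `CC[C:5](=[CH2:7])[CH2:8][O:6][C:2](OC)=[CH2:9]` and the product `CC[C:5]([CH2:7][CH2:9][C:2](OC)=[O:6])=[CH2:8]`.

What can you read off the drawing? Six atoms are in play: C7, C5, C8, O6, C2 and C9. C9-C7 forms. O6-C8 breaks. C2-O6 rises to a double bond, and so does C8-C5. C9-C2 drops to a single bond, and C5-C7 drops to a single bond as well. C2 bears a methoxy group and C5 bears an ethyl group. At the saddle point the reacting atoms close a ring of six atoms, in the boat shape.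

How did the forecast run from there? The forecaster reasoned that six electrons reorganise in one cyclic shift and that this reorganisation should set the barrier. It expected the methoxy group on C2 to feed electron density into the enol-ether part, which should lower the barrier. It also expected this donation to lengthen the breaking carbon-oxygen bond somewhat at the saddle point. The forecaster thought that a boat would eclipse the two three-atom fragments and, mistakenly, that it would push the terminal atoms into each other; it is the central atoms, C2 and C5, that a boat brings closer. A boat should therefore cost more than a chair, and the guessed barrier was raised for that. For the geometry, the forecaster pictured a fairly synchronous ring, with the forming and the breaking bond each expected to be roughly midway in bond order. It concluded that the transition state would be central, even though it expected the step to release much energy.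

Now to the optimised saddle point, geometry first. Where does the new carbon-carbon bond stand? The optimised structure has C9-C7 at 2.56 Å at the transition state, against C9-C7 at 1.54 Å at the product end of the path. The blind forecast of 2.25 Å for C9-C7 at the transition state is 0.31 Å shorter than the calculated value.

And the carbon-oxygen bond? It begins with O6-C8 at 1.42 Å at the reactant end of the path, and the saddle point shows O6-C8 at 1.89 Å at the transition state. On this second length, the forecast of 2.02 Å for O6-C8 is 0.13 Å longer than the calculated value and counts as a hit.

How far have the two bonds come? You need a convention for that: bond orders are Wiberg bond orders in the IAO basis and charges are IAO charges, at B3LYP-D3(BJ)/def2-SVP. By this count, C9-C7 has made 23% of its change in bond order at the transition state, and O6-C8 has made 50% of its change in bond order. That is less synchronous than the forecaster pictured, with C9-C7 lagging behind O6-C8. Across the pair, the two forming and breaking bonds have made 37% of their change in bond order on average. The motion over the top is a single imaginary frequency of 424i cm-1, and of the stretching of the two forming and breaking bonds in the imaginary mode, O6-C8 makes up 64%. As for the place of the saddle point on the path: the blind forecast that the transition state would be central does not hold: the transition state is early.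

What remains is the height of the climb. One convention before any energy: energies are given in electronic energy at ωB97M-V/def2-TZVP//B3LYP-D3(BJ)/def2-SVP in the gas phase, unless something else is named, and a barrier is counted from the reactant at its lowest located minimum. The whole step comes with a reaction energy of -36.9 kcal/mol in electronic energy between the separate, relaxed molecules of the two sides at ωB97M-V/def2-TZVP//B3LYP-D3(BJ)/def2-SVP in the gas phase. Does the surrounding medium matter for the climb? In the calculation, going from the gas phase to the SMD (solvation model based on density) continuum model of acetonitrile at B3LYP-D3(BJ)/def2-SVP, in electronic energy, moves the barrier, counted from the reactant at its lowest located minimum, by 0.8 kcal/mol, which counts as about the same. For the climb itself the calculation finds a barrier of 28.6 kcal/mol in electronic energy above the reactant at its lowest located minimum at ωB97M-V/def2-TZVP//B3LYP-D3(BJ)/def2-SVP in the gas phase. The blind forecast of 30.0 kcal/mol for the barrier in electronic energy above the reactant at its lowest located minimum at ωB97M-V/def2-TZVP//B3LYP-D3(BJ)/def2-SVP in the gas phase lies 1.4 kcal/mol over the calculated value and counts as a hit.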